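Student: Which bonds have to be made and broken in `C=C(C)[C:5](O)=[O:6].[H][H]>>C=C(C)[CH:5](O)[OH:6]`, and what does that step cost?

Tutor: This step is classed by the bonds that change in it: a carbon-hydrogen bond forms, a hydrogen-oxygen bond forms, a hydrogen-hydrogen bond breaks and a carbon-oxygen double bond becomes a single bond; the other members are steps that start from two molecules, taken from a public data set and computed anew, that share this pattern. The sorting looks at the changing bonds and at which of them share an atom, at nothing beyond in the molecules; the members hold up to 9 non-hydrogen atoms. With Ha and Hb as names for the atoms of the hydrogen molecule, Ha-Hb breaks, C5-Hb forms, O6-Ha forms, and C5-O6 drops to a single bond. Now look at the two molecules. The acid `C=C(C)[C:5](=[O:6])O` is a carboxylic acid whose carbon C5 bears the doubly bonded oxygen O6 and a hydroxyl group, and its remaining bond runs to an alkene carbon that carries a methyl group and a terminal methylene. C5 has no hydrogen on it in the acid, and O6 has C5 as its only neighbour. The hydrogen molecule `[H][H]` consists of the atoms Hb and Ha and of the bond between them. Its two atoms end up on different partners: Hb on the carbon C5, Ha on the oxygen O6. At the saddle point C5, O6, Ha and Hb form a ring of four atoms. What is new in the product `C=C(C)[CH:5](O)[OH:6]` is the hydrogen Hb on C5 and a further hydroxyl group made of O6 and Ha, and C5 now bears two hydroxyl groups, Hb and the alkene carbon.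

In this class two molecules meet at the saddle point; level, geometries and harmonic frequencies: B3LYP-D3(BJ)/def2-SVP, gas phase; both barriers count from the separated molecules. No vibration is ever at rest; what all of them keep at absolute zero is the zero-point energy, and its change enters the barrier. With zero-point energy the barrier of this step reads 76.2 kcal/mol, in electronic energy 74.9 kcal/mol: they differ by the correction, +1.3 kcal/mol. Over 44 counted steps of the class: a median correction of +1.8 kcal/mol, +1.1 kcal/mol to +3.0 kcal/mol for four in five; this step's correction lies inside that range. On a further step of the class add 1.8 kcal/mol to the electronic barrier and keep a margin of 1.2 kcal/mol: that held in at least four of five counted steps. On this step the rule predicts 76.7 kcal/mol, the calculation finds 76.2 kcal/mol, 0.5 kcal/mol away, inside the margin.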